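What sits at the reacting atoms of `[N-:8]=[N+:2]=[O:7].COC(=O)[C:1](NC(C)=O)=[CH2:9]>>COC(=O)[C@:1]1(NC(C)=O)[N:8]=[N:2][O:7][CH2:9]1`? On the alkene, C1 carries a methyl ester group and an acetylamino group, the latter bound through its nitrogen. C9, the other end of the double bond, is a methylene end with two hydrogens. In nitrous oxide the three atoms form an open chain, N8, N2, O7, with a double bond drawn on each side of N2, a formal negative charge on N8 and a formal positive charge on N2. Neither end of the chain bears a substituent.

The step drawn here, read from left to right, is a 1,3-dipolar cycloaddition of nitrous oxide to an alkene.

Which bonds are new on the product side? O7-C9 forms, joining the oxygen end of the chain to the methylene end. N8-C1 forms, joining the nitrogen end to the carbon with the two groups.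

Which bonds are gone? As drawn, no bond breaks. C9-C1 drops to a single bond, and O7-N2 drops to a single bond.

What stands on the product side? One molecule, `COC(=O)[C@@:1]1(NC(C)=O)[CH2:9][O:7][N:2]=[N:8]1`, with a ring of five atoms: C1, N8, N2, O7, C9. It carries no formal charges. C1 is bonded to N8, C9, the ester carbon and the amide nitrogen, and is drawn with a defined configuration.

Each reaction energy is taken between the separate, relaxed molecules of the two sides; the geometries come from B3LYP-D3(BJ)/def2-SVP and stay the same at both levels; electronic energies in the gas phase are used throughout. From B3LYP-D3(BJ)/def2-SVP to B3LYP-D3(BJ)/def2-TZVP this step's reaction energy goes from 1.3 kcal/mol to 5.0 kcal/mol; that is a shift of +3.7 kcal/mol. For this class (152 counted steps), the shift has a median of +4.0 kcal/mol, eight of ten from +3.4 kcal/mol to +4.7 kcal/mol; this step is among those counted and lies inside that span. On a further step of the class, its reaction energy at B3LYP-D3(BJ)/def2-SVP plus 4.0 kcal/mol stands for the one at B3LYP-D3(BJ)/def2-TZVP, give or take 0.7 kcal/mol, that span's farthest reach from its median; the margin is on the shift between the two levels alone, not on how accurate either level is. This step by the rule: 1.3 kcal/mol plus 4.0 kcal/mol comes to 5.3 kcal/mol; at B3LYP-D3(BJ)/def2-TZVP the calculation gives 5.0 kcal/mol; the difference, 0.3 kcal/mol, is inside the margin. On the same geometries the more reliable ωB97M-V/def2-TZVP gives this step a reaction energy of -5.0 kcal/mol. In electronic energy the step is therefore downhill, not uphill.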